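The three-atom partner `[CH:3]#[N+:4][O-:1]` is a linear chain: C3 bears one hydrogen, N4 carries the formal positive charge and O1 the formal negative one. The alkene `COC(=O)[C:9](OC(C)=O)=[CH2:2]` has an unsubstituted methylene end, C2, while C9 bears two groups, a methyl ester bound through its carbonyl carbon and an acetoxy group bound through oxygen. In the product `COC(=O)[C@:9]1(OC(C)=O)[CH:3]=[N:4][O:1][CH2:2]1` both ends of the chain are tied to the alkene. Two bonds form: C3-C9 is a new bond between carbons, and O1-C2 is a new bond from oxygen to the methylene carbon. As drawn, C3-N4 drops to a double bond and C9-C2 drops to a single bond, and C9 becomes a stereocentre with four different neighbours. The product ring, read off the drawing, contains five atoms. At the saddle point the reacting atoms form a ring of five atoms, and the methyl ester's carbonyl group is s-cis to the reacting C9-C2 double bond. The saddle point and the minima on both sides were optimised at B3LYP-D3(BJ)/def2-SVP in the gas phase; every other level enters as a single point on those structures. How high is the barrier at the level of the optimisation, and what do the other two levels give? For the energies, barriers are counted from the separated molecules; unless something else is named they are given in electronic energy, in the gas phase, at B3LYP-D3(BJ)/def2-SVP. The optimisation level yields a 10.9 kcal/mol barrier in electronic energy above the separated molecules at B3LYP-D3(BJ)/def2-SVP in the gas phase, and the ring closure comes with a -40.5 kcal/mol reaction energy in electronic energy between the separate, relaxed molecules of the two sides at B3LYP-D3(BJ)/def2-SVP in the gas phase. The next level keeps the basis set and leaves out the dispersion term of the name. There the calculation finds a 17.3 kcal/mol barrier in electronic energy above the separated molecules at B3LYP/def2-SVP//B3LYP-D3(BJ)/def2-SVP in the gas phase, beside a -34.8 kcal/mol reaction energy in electronic energy between the separate, relaxed molecules of the two sides at B3LYP/def2-SVP//B3LYP-D3(BJ)/def2-SVP in the gas phase. Against the optimisation level, in electronic energy in the gas phase, the change from B3LYP-D3(BJ)/def2-SVP to B3LYP/def2-SVP//B3LYP-D3(BJ)/def2-SVP raises the barrier, counted from the separated molecules, by 6.4 kcal/mol. The remaining level differs from that one in its basis set. Its single points return a 15.1 kcal/mol barrier in electronic energy above the separated molecules at B3LYP/6-31G(d)//B3LYP-D3(BJ)/def2-SVP in the gas phase, with a -39.7 kcal/mol reaction energy in electronic energy between the separate, relaxed molecules of the two sides at B3LYP/6-31G(d)//B3LYP-D3(BJ)/def2-SVP in the gas phase. Set against the level of the geometry, in electronic energy in the gas phase, the change from B3LYP-D3(BJ)/def2-SVP to B3LYP/6-31G(d)//B3LYP-D3(BJ)/def2-SVP raises the barrier, counted from the separated molecules, by 4.1 kcal/mol.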